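Take this step, and begin with the bonds that have to be made and broken: `C[C-:8](C)/[NH+:3]=[CH:5]\[N:4](C)[CH3:9]>>C[C:8](C)([NH:3]/[CH:5]=[N:4]/C)[CH3:9]`. C8-C9 forms and C9-N4 breaks. Read the labels with me. C9 is a methyl carbon, and in the reactant it sits on N4, beside a second methyl group. In the product that same carbon sits on C8. Now look at C8 itself. In the reactant it carries two methyl groups, a formal negative charge and a bond to N3. In the product it carries three methyl groups and its bond to N3, and the formal charge is gone. N3 has a hydrogen in both structures, and a formal positive charge in the reactant alone, and you can check that each structure is neutral overall. Then there is C5, the carbon with one hydrogen, standing between N3 and N4. N3-C5 drops to a single bond and C5-N4 rises to a double bond in the product, and N4 keeps one methyl group. Follow the chain C8, N3, C5, N4 and you have the skeleton of the change: the methyl carbon C9 travels from one end of that chain to the other.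

Three things are open for you: where the transition state lies, what C8-C9 and C9-N4 look like there, and how high the barrier is. Two conventions come with the walk along the path. Note that what follows is electronic energy at B3LYP-D3(BJ)/def2-SVP in the gas phase wherever nothing else is named, with each barrier counted from the minimum at the reactant end of the path. Note also that charges are IAO charges and bond orders are Wiberg bond orders in the IAO basis.

Now, where does the transition state lie? The transition state lies at 36% of the stretch of the path in which the bonds change. Judged by how far the bond changes have come, the transition state is central, and the path has a single stage.

What do C8-C9 and C9-N4 look like at that point? At 36% of the stretch of the path in which the bonds change the electronic energy at B3LYP-D3(BJ)/def2-SVP in the gas phase is 37.3 kcal/mol above the minimum at the reactant end of the path, with C8-C9 at 2.49 Å (bond order 0.37), C9-N4 at 2.00 Å (0.52).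

How high is the barrier, then? The calculation gives a barrier in electronic energy above the minimum at the reactant end of the path at B3LYP-D3(BJ)/def2-SVP in the gas phase that comes to 37.3 kcal/mol. Beside it stands a barrier in electronic energy above the minimum at the reactant end of the path at ωB97M-V/def2-TZVP//B3LYP-D3(BJ)/def2-SVP in the gas phase that comes to 37.3 kcal/mol.

Walk on past the saddle point, and keep your eye on C8, C9 and N4. At 96% of the stretch of the path in which the bonds change the electronic energy at B3LYP-D3(BJ)/def2-SVP in the gas phase is 7.1 kcal/mol below the minimum at the reactant end of the path, with C8-C9 at 1.90 Å (bond order 0.90), C9-N4 at 2.50 Å (0.04). The point at 96% of that stretch is not the path's end: its energy stands 41.2 kcal/mol above the minimum at the product end of the path. Over the whole step the calculation finds a -48.3 kcal/mol reaction energy in electronic energy between the minima at the two ends of the path at B3LYP-D3(BJ)/def2-SVP in the gas phase. With the geometries unchanged, a better level, ωB97M-V/def2-TZVP, gives this step a reaction energy of -56.7 kcal/mol.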